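What becomes of this phenyl-substituted ether, and how far does its barrier depend on the kind of calculation?

Start with the groups on the reacting atoms, as drawn: `c1ccc(/[CH:4]=[CH:7]/[O:9][CH2:5][CH:6]=[CH2:1])cc1>>c1ccc([C@H:4]([CH2:1][CH:6]=[CH2:5])[CH:7]=[O:9])cc1`. As drawn, from left to right, this step is a Claisen-type [3,3]-sigmatropic rearrangement of an allyl vinyl or allyl aryl ether, sulfide or amine.

Six atoms take part, and in the reactant they form an open chain. C4 carries a phenyl group and one hydrogen, and a double bond joins it to C7. C7 carries one hydrogen and the ether oxygen O9, and the phenyl group and O9 stand trans across that double bond. O9 is bonded to C5, a methylene carbon. C5 is bonded to C6, which carries one hydrogen, and a double bond joins C6 to C1, a terminal methylene end. The two ends of the chain, C4 and C1, share no bond in the reactant. The phenyl group is the one substituent on the chain, and every other position holds hydrogen.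

Now the bonds. C4-C1 forms, a new carbon-carbon bond between the phenyl-bearing carbon and the methylene end. O9-C5 breaks, which cuts the ether link on the allyl side. C7-O9 rises to a double bond, and C4-C7 drops to a single bond. In the allyl part, C5-C6 rises to a double bond, and C6-C1 drops to a single bond. At the calculated saddle point the reacting atoms form a ring of six atoms, a chair.

New in the product are an aldehyde group and a terminal alkene, and C4 is now a stereocentre bearing hydrogen, the phenyl group, the aldehyde carbon C7 and C1.

Geometries from B3LYP-D3(BJ)/def2-SVP; on them electronic energies in the gas phase, barriers from the reactant at its lowest located minimum. Between M06-2X/def2-TZVP and ωB97M-V/def2-TZVP this step's barrier moves by -1.3 kcal/mol: from 32.8 kcal/mol to 31.5 kcal/mol. The 2,091 steps of its class computed alike show -1.1 kcal/mol in the median for that change, eight of ten between -1.6 kcal/mol and -0.2 kcal/mol: this step lies inside that span. Add the class's median to a barrier at M06-2X/def2-TZVP: in eight of ten or more of these steps the sum lay within 0.9 kcal/mol of the barrier at ωB97M-V/def2-TZVP; on a next step of the class allow for as much. Held against this step: the sum, 31.7 kcal/mol, lies 0.2 kcal/mol from the barrier at ωB97M-V/def2-TZVP, 31.5 kcal/mol: inside the allowance.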